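The groups around the reacting atoms can be read straight off the drawn step: `[H]/N=[C:7](\[N:1]=[C:4](\C)N)[C:5](C)=O>>C[C:5](=O)[C@@:4](C)(N)[N:1]=[C:7]=N`. The steps of its class are taken from two public data sets and computed anew: those in which the same pattern of bonds between the same elements forms, breaks and changes in order.

C7 has three neighbours: an imine nitrogen with one hydrogen on it, the chain nitrogen N1, and the acetyl carbon C5. C5 bears a methyl group and a doubly bonded oxygen, and this acetyl group hangs from C7 by a single bond. N1 links the two chain carbons, with a single bond to C7 on one side and a double bond to C4 on the other. C4 bears a methyl group and an amino group, so the far end of the chain carries its own nitrogen substituent beside the double bond to N1. The molecule is neutral and open-chain, with no ring anywhere in the drawing, and the product holds exactly the same atoms.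

The change is the transfer of the acetyl group across N1, from C7 to C4. C7-C5 breaks and C5-C4 forms in the same step. C7-N1 rises to a double bond, and C4-N1 drops to a single bond. At the saddle point C4, N1, C7 and C5 form a ring of four atoms.

The product is a carbodiimide: C7 now has just two neighbours, with a double bond to N1 and a double bond to the nitrogen that carries the hydrogen. C4 now bears four different groups, namely methyl, amino, acetyl and N1, and is drawn with one configuration.

On geometries from B3LYP-D3(BJ)/def2-SVP throughout: electronic energies in the gas phase, with barriers from the minimum at the reactant end of the path. At M06-2X/def2-TZVP this step's barrier is 88.5 kcal/mol, at ωB97M-V/def2-TZVP 90.9 kcal/mol: a move by +2.4 kcal/mol. Of its class 135 steps are computed alike: for them that move has a median of +0.7 kcal/mol, and eight of ten lie between -1.7 kcal/mol and +2.5 kcal/mol: this step lies inside that span. A next step of this class computed alike: its barrier at M06-2X/def2-TZVP plus the class's median, give or take 2.4 kcal/mol, is what to expect at ωB97M-V/def2-TZVP: it held in eight of ten or more of these steps. For this step too the sum came within the allowance: 89.2 kcal/mol, 1.7 kcal/mol from its barrier at ωB97M-V/def2-TZVP; with nothing added the two barriers lie 2.4 kcal/mol apart; this step is one of the 135 steps counted.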